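`CC(C)(C)O[C@H:3]1[CH:6]=[CH:2][CH2:4]1>>CC(C)(C)O/[CH:3]=[CH:6]/[CH:2]=[CH2:4]`

`c1ccc([C@H:3]2[CH:6]=[CH:2][CH2:4]2)nc1>>c1ccc(/[CH:3]=[CH:6]/[CH:2]=[CH2:4])nc1`

As drawn, from left to right, either reaction is an electrocyclic ring opening of a cyclobutene.

One group differs between the two drawings: the substituent on C3 is a tert-butoxy group in the tert-butoxy member and a 2-pyridyl group in the 2-pyridyl member. The rest of the drawing is shared. Each reactant is a four-membered carbon ring, running C3, C6, C2, C4 and back to C3, with a double bond between C6 and C2. C4 is a methylene carbon, and C3 carries one hydrogen and the group. The tert-butoxy group is bound to C3 through its oxygen, and that oxygen carries a carbon with three methyl groups. The 2-pyridyl group is a six-membered ring holding one nitrogen, bound to C3 through the ring carbon next to that nitrogen. In both members, C3-C4 breaks and the ring opens. C3-C6 rises to a double bond, C2-C4 rises to a double bond, and C6-C2 drops to a single bond. The changed group therefore sits directly on a reacting atom, at one end of the breaking bond. Each product is an open chain of four carbons with two double bonds: the group stands on the C3 end, C4 is a methylene end, and the C3-C6 double bond is drawn trans.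

The zero of both barriers is the reactant at its lowest located minimum; a gap is called only where it is larger than 1.0 kcal/mol; the kind of energy and the level stay the same throughout: electronic energy, at B3LYP-D3(BJ)/def2-SVP; no structure is optimised anew in the solvent model: the geometries are the gas-phase ones.

The barriers in the gas phase are 23.4 kcal/mol for the tert-butoxy member and 28.3 kcal/mol for the 2-pyridyl member, a gap of 4.9 kcal/mol with the tert-butoxy member as the lower.

For the tert-butoxy member the barrier in a conductor-like polarizable continuum model of acetonitrile is 23.2 kcal/mol, for the 2-pyridyl member it is 27.9 kcal/mol; the tert-butoxy member's is the lower by 4.7 kcal/mol.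

Going from the gas phase to the conductor-like model of acetonitrile, the barrier of the tert-butoxy member moves by -0.2 kcal/mol, that of the 2-pyridyl member by -0.4 kcal/mol: the gap (the 2-pyridyl member's barrier less the tert-butoxy member's) goes from +4.9 kcal/mol to +4.7 kcal/mol and so moves by 0.2 kcal/mol.

For the 177 pairs counted in this class, which 120 reactions make up, barriers move by 0.2 kcal/mol in the median, gaps by 0.2 kcal/mol, each taken without its sign; in eight of ten pairs the gap moves by 0.4 kcal/mol at most; where the gap is called in the gas phase, in 110 pairs, the order holds in the conductor-like model of acetonitrile in 108, turns in none and is too close to call in 2; this pair is one of those counted.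

When a further pair of the class is taken up, the gap in the conductor-like model of acetonitrile is estimated as the gap in the gas phase, plus or minus 0.4 kcal/mol in eight cases of ten; the barriers themselves move no further in this class: 0.2 kcal/mol in the median against 0.2 kcal/mol; what is counted is how the change of medium carries through a pair, not the error of the continuum model.

Worked on this pair: a move of 0.2 kcal/mol, within the 0.4 kcal/mol that eight of ten keep; the pair's order holds: the tert-butoxy member has the lower barrier in the gas phase and in the conductor-like model of acetonitrile.

How often such an estimate holds was counted on some computed cases of the class; for further cases it may hold less often.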